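Put yourself where the forecaster stood. What could it see? It had the structures, the bonds that change, the level and the medium. What could it not see? Any number of the calculation. So let us begin where it began, with the drawing.

Here is the step: `CC(=O)[C:1]#[N+:5][N-:2]C.c1csc([C:9]#[CH:3])c1>>CC(=O)[c:1]1[n:5][n:2](C)[cH:3][c:9]1-c1cccs1`. The step drawn here, read from left to right, is a 1,3-dipolar cycloaddition of a nitrile imine to an alkyne. Partner A is `C[N-:2][N+:5]#[C:1]C(C)=O`, which bears C1, N2 and N5, and partner B is `[CH:3]#[C:9]c1cccs1`, which bears C3 and C9.

Look at the atoms with me. In partner A, C1 carries the acetyl group, N2 carries the methyl group, and N5 stands between them. In partner B, C9 carries the thienyl ring and C3 carries a hydrogen. You can read off that two bonds form, C1-C9 and N2-C3. The product holds a five-membered ring with two neighbouring nitrogens.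

What would you make of this with no computer at hand? The forecaster reasoned that joining C1 to C9 would set the acetyl group and the thienyl ring on adjacent ring carbons. It argued that the acetyl group should draw density from C1 and that the thienyl ring should push density mainly onto C3. The forecaster concluded that this orientation would be the poorer of the two. The barrier was therefore expected to be pushed up.

How close would the atoms get at the saddle point? The forecaster pictured N2-C3 as the contact that could approach more closely. It expected C1-C9 to stay longer because the acetyl and thienyl groups would flank it. And the look of the transition state? The forecaster reasoned that the step should run strongly downhill, and that the transition state should therefore be early.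

Now to the calculation. The path runs in one stage, and the saddle point has a single imaginary frequency of 364i cm-1. The optimised structure has C1-C9 measuring 2.32 Å at the transition state, and the forecast of 2.32 Å for C1-C9 was exactly right, which counts as a hit. For the nitrogen end, the saddle point shows N2-C3 measuring 2.35 Å. The forecast of 2.20 Å for N2-C3 was 0.15 Å too short, which counts as a hit. In the finished ring you find C1-C9 measuring 1.44 Å at the product end of the path and N2-C3 measuring 1.36 Å.

A word on terms: by bond order is meant the Wiberg bond order in the IAO basis, by charge the IAO charge, at B3LYP-D3(BJ)/def2-SVP. With that settled, the saddle point has C1-C9 with a bond order of 0.22 at the transition state and N2-C3 with a bond order of 0.21. In the old framework it also has C9-C3 with a bond order of 2.54, C1-N5 with a bond order of 2.00 and N5-N2 with a bond order of 1.50. On average the two forming bonds stand at 17% of their change in bond order. The blind forecast that the transition state would be early holds: the transition state is early.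

Which pair of frontier orbitals stands closer? The gap from the HOMO of partner A to the LUMO of partner B at B3LYP-D3(BJ)/def2-SVP, 5.2 eV, is larger than the gap from the HOMO of partner B to the LUMO of partner A at B3LYP-D3(BJ)/def2-SVP, 4.7 eV.

That leaves the energies. For these, what follows is free energy (low modes after Grimme, 1 M) at ωB97M-V/def2-TZVP on geometries from B3LYP-D3(BJ)/def2-SVP in the gas phase, with each barrier counted from the complex of the two partners, wherever nothing else is named. Across the whole step the calculation finds a -98.7 kcal/mol reaction energy in free energy (low modes after Grimme, 1 M) between the minima at the two ends of the path at ωB97M-V/def2-TZVP//B3LYP-D3(BJ)/def2-SVP in the gas phase. And how high is the climb? Here it is, level by level: keeping the structures of the saddle point and of the minima on both sides as B3LYP-D3(BJ)/def2-SVP gave them, the barrier in free energy (low modes after Grimme, 1 M) above the complex of the two partners in the gas phase is 15.6 kcal/mol at B3LYP-D3(BJ)/def2-SVP, 15.2 kcal/mol at PBE0-D3(BJ)/def2-TZVP, 18.7 kcal/mol at ωB97X-D/6-311+G(d,p), 19.3 kcal/mol at ωB97X-D/def2-TZVP and 16.7 kcal/mol at ωB97M-V/def2-TZVP. The blind forecast of 21.0 kcal/mol for the barrier in free energy (low modes after Grimme, 1 M) above the complex of the two partners at ωB97M-V/def2-TZVP//B3LYP-D3(BJ)/def2-SVP in the gas phase was 4.3 kcal/mol too high.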